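`C[N:7]1[C:10](=[O:5])[C:4](=[O:8])[CH:1]=[C:2]1F`

A methyl group sits on N7, a fluorine atom on C2 and a hydrogen atom on C1 in the reaction as drawn: `C[N:7]1[C:10](=[O:5])[C:4](=[O:8])[CH:1]=[C:2]1F>>C/[N:7]=[C:2](\F)[CH:1]=[C:4]=[O:8].[C-:10]#[O+:5]`.

The step drawn here, read from left to right, is a loss of carbon monoxide from a pyrrole-2,3-dione to an imidoylketene.

What is the reactant? The molecule `C[N:7]1[C:10](=[O:5])[C:4](=[O:8])[CH:1]=[C:2]1F` has a five-membered ring of N7, C10, C4, C1 and C2, with carbonyl groups at the neighbouring atoms C10 and C4 and a double bond between C1 and C2.

Which bonds break? N7-C10 breaks and C10-C4 breaks, the two ring bonds at C10.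

What do the products look like? C10 and O5 leave as carbon monoxide, `[C-]#[O+]`, drawn with a triple bond and a formal charge on each atom. In the open chain `C/[N:7]=[C:2](\F)[CH:1]=[C:4]=[O:8]`, N7-C2 rises to a double bond, C1-C2 drops to a single bond and C4-C1 rises to a double bond, and C4 carries double bonds to C1 and O8.

All barriers rest on electronic energies from B3LYP-D3(BJ)/def2-SVP; a solvent model enters by single points alone, on the geometries optimised in the gas phase; each barrier stands above the reactant at its lowest located minimum.

In a conductor-like polarizable continuum model of acetonitrile this step's barrier is 42.0 kcal/mol; in the SMD (solvation model based on density) continuum model of acetonitrile it is 43.5 kcal/mol; that makes a shift of +1.5 kcal/mol.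

In the class as counted, 245 steps, this change of model moves the barrier by +1.6 kcal/mol in the median; +1.3 kcal/mol to +1.9 kcal/mol covers eight of ten steps; this step, itself counted, lies within that span.

When a further step of the class is taken up, the class's rule gives that step's barrier in the SMD model of acetonitrile as the one in the conductor-like model of acetonitrile plus 1.6 kcal/mol; the margin that goes with the estimate is 0.3 kcal/mol, the farthest that the span runs from its median; the margin is on the shift alone, not on how true either model is.

This step's barrier by the rule is 42.0 kcal/mol plus 1.6 kcal/mol, which is 43.6 kcal/mol; the barrier computed in the SMD model of acetonitrile is 43.5 kcal/mol, and that leaves 0.1 kcal/mol, inside the margin; the barrier in the conductor-like model of acetonitrile, left as it is, lies 1.5 kcal/mol from the value computed in the SMD model of acetonitrile.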